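At the reactant end of the path sits a small ring with a trifluoromethyl group on it. The step as drawn is `FC(F)(F)[C:7]1=[CH:1][C@H:5](F)[O:2]1>>FC(F)(F)[C:7](/[CH:1]=[CH:5]\F)=[O:2]`. As drawn, from left to right, this step is a four-electron ring opening of a 2H-oxete. The reactant contains a four-membered ring made of one oxygen and three carbons. Walk around it by the labels: C7 carries the trifluoromethyl group and is double-bonded to C1, C1 bears a hydrogen and is joined to C5, C5 bears a hydrogen and a fluorine, and O2 sits in the ring between C5 and C7. On the right-hand side the ring is gone and an open chain stands in its place: a ketone at C7 with the trifluoromethyl group still on it, and a carbon-carbon double bond from C1 to C5 with the fluorine on C5.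

Reading the two sides the way I read any scheme, O2-C5 breaks. Going through the rest of the bookkeeping, C7-C1 drops to a single bond, O2-C7 rises to a double bond, and C1-C5 rises to a double bond. The fluorine stays on C5, the trifluoromethyl group stays on C7, and O2 ends up bound to C7 alone. The bond to keep an eye on is O2-C5.

What follows is electronic energy at B3LYP-D3(BJ)/def2-SVP in the gas phase wherever nothing else is named, with each barrier counted from the minimum at the reactant end of the path. The charges are IAO charges and the bond orders are of Wiberg's kind, in the IAO basis.

How long is O2-C5 partway up the climb, and what bond order does it keep? 48% into the stretch of the path in which the bonds change, the electronic energy at B3LYP-D3(BJ)/def2-SVP in the gas phase stands at 25.4 kcal/mol above the minimum at the reactant end of the path; O2-C5 is 1.95 Å long (bond order 0.59). Where along the way is O2-C5 halfway through its change? O2-C5 reaches half of its change at 59% of the stretch of the path in which the bonds change. And where does the transition state lie? The transition state comes at 63% of that stretch. Judged by how far the bond change has come at the transition state, 56% (under 40% early, over 60% late), the transition state is central; the per cent of the stretch says where it lies on the way, which is another measure.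

How high is that transition state? The calculation finds a barrier of 28.7 kcal/mol in electronic energy above the minimum at the reactant end of the path at B3LYP-D3(BJ)/def2-SVP in the gas phase. Beside it stands a barrier of 32.3 kcal/mol in electronic energy above the minimum at the reactant end of the path at ωB97M-V/def2-TZVP//B3LYP-D3(BJ)/def2-SVP in the gas phase. The path runs in one stage.

Past the top, the atoms to look at are O2 and C5 again. How much of O2-C5 is left? 96% into the stretch of the path in which the bonds change, the electronic energy at B3LYP-D3(BJ)/def2-SVP in the gas phase stands at 15.4 kcal/mol above the minimum at the reactant end of the path; O2-C5 is 2.30 Å long (bond order 0.13). At 96% of that stretch the path is not yet at its end: the energy there lies 40.3 kcal/mol above the minimum at the product end of the path. The step as a whole has a reaction energy in electronic energy between the minima at the two ends of the path at B3LYP-D3(BJ)/def2-SVP in the gas phase that comes to -24.9 kcal/mol.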